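The bonds to be made in `CC[CH:7]=[N+:3]=[N-:8].C[C:5]([N+](=O)[O-])=[CH2:6]>>CC[C@@H:7]1[N:3]=[N:8][C@:5](C)([N+](=O)[O-])[CH2:6]1` are C7-C6 and N8-C5, and none of the drawn bonds has to be broken. The step drawn here, read from left to right, is a 1,3-dipolar cycloaddition of a diazo compound to an alkene.

What does the diazo compound bring to these bonds? It offers a chain of three atoms, C7, N3 and N8. C7 is its carbon end, bearing an ethyl group and one hydrogen, and it is drawn with a double bond to N3. N3 is the central nitrogen and carries a formal positive charge. N8 is the terminal nitrogen, drawn with a double bond to N3, and it carries a formal negative charge.

And the alkene? Its double bond joins C5 to C6. C6 is a methylene end with two hydrogens. C5 bears a methyl group and a nitro group, bonded through the nitrogen of that group.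

Which ends are joined? The carbon end C7 is joined to the methylene end C6, and the terminal nitrogen N8 is joined to C5, the carbon with the nitro group. At the saddle point the reacting atoms C7, N3, N8, C5 and C6 form a ring of five atoms.

What becomes of the drawn double bonds? C7-N3 drops to a single bond, and C6-C5 drops to a single bond. The nitrogen-nitrogen link is drawn double on both sides of the arrow.

What is new in the product? A ring of five atoms has closed through the two new bonds, and its atoms carry no formal charge. C7 now has four single-bonded neighbours: the ethyl group, its hydrogen, N3 and C6. C5 has the methyl group, the nitro group, N8 and C6. Both are drawn as stereocentres, each with a defined configuration.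

Both barriers are electronic energies in the gas phase, counted from the complex of the two partners, on geometries from B3LYP-D3(BJ)/def2-SVP. The two molecules first bind to a complex that lies 7.3 kcal/mol below them at B3LYP-D3(BJ)/def2-SVP; from the separated molecules the saddle point stands at 1.4 kcal/mol: the barriers here count from the complex, where the climb starts. The depth of the complex is no sharp number here: in a double-zeta basis close partners borrow each other's basis functions, and that lowers both the complex and the transition state by a few kcal/mol against the separated molecules.

This step's barrier reads 8.7 kcal/mol at B3LYP-D3(BJ)/def2-SVP and 9.3 kcal/mol at B3LYP-D3(BJ)/def2-TZVP, a move by +0.6 kcal/mol. In its class, 674 steps computed alike, the same change comes to +1.0 kcal/mol in the median and to between +0.4 kcal/mol and +1.7 kcal/mol in eight of ten: this step lies inside that span. Add the class's median to a barrier at B3LYP-D3(BJ)/def2-SVP: in eight of ten or more of these steps the sum lay within 0.7 kcal/mol of the barrier at B3LYP-D3(BJ)/def2-TZVP; on a next step of the class allow for as much. For this step too the sum came within the allowance: 9.7 kcal/mol, 0.4 kcal/mol from its barrier at B3LYP-D3(BJ)/def2-TZVP; taken as it is, the barrier at B3LYP-D3(BJ)/def2-SVP misses that at B3LYP-D3(BJ)/def2-TZVP by 0.6 kcal/mol; this step is one of the 674 steps counted.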